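Which bonds have to be made and broken, label by label, in `C[Si](C)(C)C[c:9]1[n:6][n:7][n:1](C)[n:3]1>>C[Si](C)(C)C[C:9]#[N+:3][N-:1]C.[N:7]#[N:6]`?

As drawn, from left to right, this step is a loss of dinitrogen from a 2-substituted tetrazole to a nitrile imine.

Two bonds break: C9-N6 and N1-N7. No pair of atoms that stands apart on the left is joined on the right.

What is the molecule on the left? It is `C[n:1]1[n:7][n:6][c:9](C[Si](C)(C)C)[n:3]1`, a five-membered ring of one carbon and four nitrogens. Round the ring the atoms run C9, N6, N7, N1, N3. It carries no formal charge.

What stands on the right? There are two molecules. One is `[N:7]#[N:6]`, dinitrogen, made up of N6 and N7, with N7-N6 drawn as a triple bond. The other is `C[N-:1][N+:3]#[C:9]C[Si](C)(C)C`, the nitrile imine, with the open chain C9, N3, N1. There C9-N3 is drawn as a triple bond, N3 bears a formal positive charge and N1 a formal negative charge.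

What sits at the reacting atoms? C9 bears a methylene group, whose carbon is bonded to a silicon with three methyl groups. N1 bears a methyl group. C9 has three neighbours on the left, N6, N3 and the methylene carbon, and two on the right. N1 has three neighbours on the left, N7, N3 and the methyl carbon, and two on the right.

All energies are electronic energies in the gas phase; both levels are run on one set of geometries, from B3LYP-D3(BJ)/def2-SVP; each reaction energy is taken between the separate, relaxed molecules of the two sides.

At M06-2X/def2-TZVP this step's reaction energy is 23.7 kcal/mol; at ωB97M-V/def2-TZVP it is 27.4 kcal/mol: the reaction energy shifts by +3.7 kcal/mol.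

Among the 274 steps counted for this class, shifts run from +3.0 kcal/mol to +5.4 kcal/mol in eight cases of ten, with a median of +3.6 kcal/mol; among those counted, this step lies inside that span.

For a further step of this class, its reaction energy at M06-2X/def2-TZVP plus 3.6 kcal/mol stands for the one at ωB97M-V/def2-TZVP, usually to within 1.8 kcal/mol, that span's farthest reach from its median; that margin is on the change of level alone.

This step by the rule: 23.7 kcal/mol plus 3.6 kcal/mol comes to 27.3 kcal/mol; at ωB97M-V/def2-TZVP the calculation gives 27.4 kcal/mol, a gap of 0.1 kcal/mol, inside the margin.

How often such an estimate holds was counted on some computed cases of the class; for further cases it may hold less often.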